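`[CH:2]#[N+:5][S-:9].C[C:7](C)=[CH:8]C1CC1>>C[C:7]1(C)[CH:2]=[N:5][S:9][C@H:8]1C1CC1`

`C[C:2]#[N+:5][S-:9].C[C:7](C)=[CH:8]C1CC1>>C[C:2]1=[N:5][S:9][C@@H:8](C2CC2)[C:7]1(C)C`

Read from left to right, both reactions drawn here are of one class: each is a 1,3-dipolar cycloaddition of a nitrile sulfide to an alkene.

One group separates the two drawings: the hydrogen member has a hydrogen atom on C2 of the nitrile sulfide, and the methyl member has a methyl group on C2. Past that atom both nitrile sulfides read alike: C2 is triply bonded to N5, which carries the positive charge, and N5 is bonded to S9, which carries the negative charge. Both members take the one alkene as partner. Its C7 bears two methyl groups, its C8 bears a hydrogen atom and a cyclopropyl ring, and a double bond joins C7 to C8. In both members two bonds form, C2-C7 and S9-C8, and no bond breaks. C7-C8 drops to a single bond and C2-N5 drops to a double bond. The changed group thus sits directly on C2, an atom that gains a bond. Each product is a five-membered ring running C2, N5, S9, C8, C7 and back to C2. In it C7 keeps its two methyl groups, C8 keeps its hydrogen atom and cyclopropyl ring and is drawn as a stereocentre, and C2 keeps the hydrogen atom in the hydrogen member's product and the methyl group in the methyl member's.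

Electronic energy and the gas phase hold for every barrier here; at 1.0 kcal/mol or less a gap counts as too close to call; both members' barriers are counted from the separated molecules; each structure is the one optimised at B3LYP-D3(BJ)/def2-SVP, whatever the level of its energy.

The hydrogen member comes to a barrier of 6.5 kcal/mol at B3LYP-D3(BJ)/def2-SVP, the methyl member to one of 8.8 kcal/mol; the gap is 2.3 kcal/mol, and the lower barrier is the hydrogen member's.

For the hydrogen member the barrier at B3LYP-D3(BJ)/def2-TZVP is 8.8 kcal/mol, for the methyl member it is 11.6 kcal/mol; the gap is 2.8 kcal/mol, and the lower barrier is the hydrogen member's.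

With the change of level the hydrogen member's barrier moves by +2.3 kcal/mol and the methyl member's by +2.8 kcal/mol; the gap between the two, counted as the methyl member's barrier less the hydrogen member's, changes from +2.3 kcal/mol to +2.8 kcal/mol, by 0.5 kcal/mol.

Among 522 counted pairs that 364 reactions of the class form, the sizes of the moves have these medians: 2.7 kcal/mol for a barrier, 0.4 kcal/mol for a gap; for eight of ten gaps the move is 0.8 kcal/mol or less; where the gap is called at B3LYP-D3(BJ)/def2-SVP, in 284 pairs, the order holds at B3LYP-D3(BJ)/def2-TZVP in 254, turns in none and is too close to call in 30; this pair is one of those counted.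

With a further pair of the class in view, the gap at B3LYP-D3(BJ)/def2-SVP stands for the gap at B3LYP-D3(BJ)/def2-TZVP, give or take 0.8 kcal/mol in eight cases of ten; against a gap's 0.4 kcal/mol, a barrier's own median move is 2.7 kcal/mol: twice as much or more; none of these numbers says how accurate either level is.

Worked on this pair: a move of 0.5 kcal/mol, within the 0.8 kcal/mol that eight of ten keep; and the order stands: the lower barrier is the hydrogen member's at B3LYP-D3(BJ)/def2-SVP and at B3LYP-D3(BJ)/def2-TZVP.

How often such an estimate holds was counted on some computed cases of the class; for further cases it may hold less often.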